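Notes for myself on this step, to rebuild it later from the drawings alone.

Reactant end, as drawn: `CC(=O)/[CH:5]=[N+:1](/C)[O-:3].CC(C)[C:6]#[CH:8]>>CC(=O)[C@H:5]1[N:1](C)[O:3][C:6](C(C)C)=[CH:8]1`.

As drawn, from left to right, this step is a 1,3-dipolar cycloaddition of a nitrone to an alkyne.

Start with the left-hand molecule. C5 carries one hydrogen and the acetyl group, and it is double-bonded to N1. N1 carries a methyl group and a formal positive charge. O3 is bonded to N1 and carries a formal negative charge.

Now the right-hand molecule. C8 is the terminal carbon of the triple bond C8-C6, with one hydrogen on it, and C6 bears the isopropyl group.

Read the labels across the arrow. C5 ends up bonded to C8 and O3 ends up bonded to C6, so two bonds form: C5-C8 and O3-C6. The atoms C5, N1, O3, C6 and C8 make up a five-membered ring in the product, with no formal charge left on N1 or O3. C5-N1 drops to a single bond. C8-C6, triple on the left, is drawn double in the ring. C5 keeps its hydrogen and its acetyl group and is a stereocentre as drawn, C6 keeps the isopropyl group, and C8 keeps its hydrogen. The carbonyl group is drawn alike on both sides.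

The drawings stop there, and the numbers start here. The level is B3LYP-D3(BJ)/def2-SVP in the gas phase, the energies are given in electronic energy and a barrier is counted from the complex of the two partners, unless something else is named. Bond orders are Wiberg bond orders in the IAO basis and charges are IAO charges.

Look at the pairs C5 and C8, O3 and C6. Once 1% of the stretch of the path in which the bonds change lies behind, the electronic energy at B3LYP-D3(BJ)/def2-SVP in the gas phase has come to 6.3 kcal/mol above the complex of the two partners; C5-C8 measures 2.63 Å (bond order 0.06), O3-C6 measures 2.51 Å (0.06).

Where does the transition state lie? The transition state comes at 39% of the stretch of the path in which the bonds change.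

How high is it? The climb comes out as a barrier that comes to 14.7 kcal/mol above the complex of the two partners, in electronic energy at B3LYP-D3(BJ)/def2-SVP in the gas phase. Beside it stands a barrier that comes to 16.7 kcal/mol above the complex of the two partners, in electronic energy at ωB97M-V/def2-TZVP//B3LYP-D3(BJ)/def2-SVP in the gas phase.

How far have the two forming bonds come at the transition state? Early or late is judged here by the bond orders: on average the two forming bonds have come 31% of their way at the transition state (early under 40%, late over 60%), which makes it early; the place on the way, in per cent of the stretch, is a second measure. Along the path the bonds change in one stage. The transition state here is s-trans, with the oxygen of the carbonyl group on C5 on the side of its bond to C5 away from the double bond C5-N1.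

Back to C5-C8 and O3-C6. Once 98% of the stretch of the path in which the bonds change lies behind, the electronic energy at B3LYP-D3(BJ)/def2-SVP in the gas phase has come to 30.1 kcal/mol below the complex of the two partners; C5-C8 measures 1.55 Å (bond order 0.95), O3-C6 measures 1.46 Å (0.96).

From the point at 98% of that stretch the energy has 11.2 kcal/mol yet to fall to the minimum at the product end of the path. The calculation has a -41.3 kcal/mol reaction energy between the minima at the two ends of the path, in electronic energy at B3LYP-D3(BJ)/def2-SVP in the gas phase.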